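Draw the two dienes side by side. In `[CH2:8]=[CH:1]/[CH:4]=[CH:6]/OC(C)=O` an acetoxy group sits on C6, and in `[CH2:8]=[CH:1]/[CH:4]=[CH:6]/C` a methyl group sits on that same carbon. The partner in both reactions is `[CH2:2]=[CH:9]C=O`. C6 is an atom that gains a bond: C6-C9 forms at the substituted end of the diene, and C8-C2 forms at its methylene end, closing a ring of six. The group that was swapped therefore stands directly on a reacting carbon.

The forecaster reasoned that a methyl group would be a weak donor. It expected the oxygen lone pairs of the acetoxy group to push density into the diene. It reasoned that the attached carbonyl would pull some of that density back. It judged that the net donation would still exceed what a methyl group could offer. It expected the acetoxy member to have the lower barrier. It guessed a size for the gap as well.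

The level is ωB97M-V/def2-TZVP//B3LYP-D3(BJ)/def2-SVP in the gas phase and the energies are given in electronic energy, unless something else is named; a barrier is counted from the separated molecules. The blind forecast that the acetoxy member would have the lower barrier holds: the barrier in electronic energy above the separated molecules at ωB97M-V/def2-TZVP//B3LYP-D3(BJ)/def2-SVP in the gas phase for the acetoxy member, 14.6 kcal/mol, is lower than that for the methyl member, 16.1 kcal/mol. On the size of the effect, the barrier in electronic energy above the separated molecules at ωB97M-V/def2-TZVP//B3LYP-D3(BJ)/def2-SVP in the gas phase of the methyl member lies 1.5 kcal/mol above that of the acetoxy member. The blind forecast of 1.5 kcal/mol for the gap by which the acetoxy member would lie below the other, both barriers taken in electronic energy above the separated molecules at ωB97M-V/def2-TZVP//B3LYP-D3(BJ)/def2-SVP in the gas phase, came out exactly right, which counts as a hit.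

Now for the two transition states, each endo and with the aldehyde's carbonyl group s-cis to the reacting C2-C9 double bond, and with the reacting atoms in a ring of six. The bond orders are of Wiberg's kind, in the IAO basis and the charges are IAO charges, at B3LYP-D3(BJ)/def2-SVP. The swapped group sits on C6, and the bond to ask about next is C6-C9, read against C8-C2. In the acetoxy member, C6-C9 at the transition state of the acetoxy member, 2.59 Å, is longer than C8-C2, 2.06 Å, and C8-C2 is further along than C6-C9 at the transition state of the acetoxy member. In the methyl member, C8-C2 at the transition state of the methyl member, 2.04 Å, is shorter than C6-C9, 2.60 Å, and C8-C2 is further along than C6-C9 at the transition state of the methyl member. Setting the pair against each other, the two members are about the same in the C8-C2 distance, the C6-C9 distance, the charge on C8, the charge on C2 and the charge on C9, all at the transition state. The remaining atom to check is the one carrying the group, C6. There, the charge on C6 at the transition state of the methyl member, -0.08 e, is more negative than that at the transition state of the acetoxy member, 0.07 e. As for the position along the path, the transition state is early in both members.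

The steps end at the ring products `CC(=O)O[C@@H]1C=CCC[C@@H]1C=O` and `C[C@@H]1C=CCC[C@@H]1C=O`, and for these the reaction energy in electronic energy between the separate, relaxed molecules of the two sides at ωB97M-V/def2-TZVP//B3LYP-D3(BJ)/def2-SVP in the gas phase for the acetoxy member, -45.5 kcal/mol, is lower than that for the methyl member, -42.8 kcal/mol. Going back to the method used for the geometries, the barrier in electronic energy above the separated molecules at B3LYP-D3(BJ)/def2-SVP in the gas phase for the acetoxy member, 7.0 kcal/mol, is lower than that for the methyl member, 8.9 kcal/mol.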